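`C[Si](C)(C)C[C:9]1=[CH:3][CH2:7]O[CH2:5]1>>C[Si](C)(C)C[c:9]1[cH:3][cH:7]o[cH:5]1.[H][H]`

`Clc1ccccc1[C:9]1=[CH:3][CH2:7]O[CH2:5]1>>Clc1ccccc1-[c:9]1[cH:3][cH:7]o[cH:5]1.[H][H]`

One class holds both reactions shown: taken from left to right as drawn, either one is a loss of dihydrogen from a five-membered ring (a 1,4-elimination across the ring).

The single change between the two structures is the group on C9: a (trimethylsilyl)methyl group in the (trimethylsilyl)methyl member, a 2-chlorophenyl group in the 2-chlorophenyl member. The left-hand side of each reaction holds one molecule, a dihydrofuran with a double bond between C9 and C3. The right-hand side holds two molecules: a furan that bears the group on C9, and dihydrogen. In both reactions the right-hand side has the H7-H5 bond, which the left-hand side lacks, and the H7-C7 and C5-H5 bonds are gone. C7 and C5, the two ring carbons bonded to oxygen, each carry one hydrogen on the right-hand side. Within the ring, C7-C3 and C9-C5 each rise to a double bond, and C3-C9 drops to a single bond. On both sides the group is attached directly to C9, an atom of these two ring bonds. C9 is bonded to C5 and stands two bonds from C7. In the (trimethylsilyl)methyl member a methylene carbon links silicon to C9. In the 2-chlorophenyl member a benzene ring carbon is bonded to C9, and chlorine stands on the neighbouring carbon of that benzene ring.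

Either member's reaction energy is a difference between the separate, relaxed molecules of the two sides: right-hand side less left-hand side; what is compared throughout is the electronic reaction energy in the gas phase; at neither level is a structure relaxed again: reactants and products stand as optimised at B3LYP-D3(BJ)/def2-SVP; lower means further towards the negative; at 1.0 kcal/mol or less apart, two reaction energies are too close to call.

At B3LYP-D3(BJ)/def2-SVP the reaction energy of the (trimethylsilyl)methyl member is 13.7 kcal/mol and that of the 2-chlorophenyl member 12.8 kcal/mol; with a difference of 0.9 kcal/mol no lower member is named.

The (trimethylsilyl)methyl member's reaction energy at ωB97M-V/def2-TZVP amounts to 15.2 kcal/mol, the 2-chlorophenyl member's to 13.8 kcal/mol; the two differ by 1.4 kcal/mol, with the 2-chlorophenyl member the lower.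

Subtracting the (trimethylsilyl)methyl member's reaction energy from the 2-chlorophenyl member's gives the energy of a formal exchange: the 2-chlorophenyl member's reaction forwards, the (trimethylsilyl)methyl member's backwards.

As the level changes, the (trimethylsilyl)methyl member's reaction energy shifts by +1.5 kcal/mol, the 2-chlorophenyl member's by +1.0 kcal/mol; the difference reads -0.9 kcal/mol at B3LYP-D3(BJ)/def2-SVP and -1.4 kcal/mol at ωB97M-V/def2-TZVP and so changes by 0.5 kcal/mol.

The count for this class covers 213 pairs built from 178 reactions: the median shift of a reaction energy is 1.5 kcal/mol in size, the median change of a difference 0.1 kcal/mol; eight in ten differences change by 0.3 kcal/mol or less; ranking is possible at B3LYP-D3(BJ)/def2-SVP for 88 pairs: at ωB97M-V/def2-TZVP the ranking comes out the same in 83, opposite in none, too close to call in 5; the pairs counted for the class include this pair.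

If a further pair from the class is to be judged, the difference at ωB97M-V/def2-TZVP can be put equal to the one at B3LYP-D3(BJ)/def2-SVP, a rule that is off by 0.3 kcal/mol or less eight times out of ten; the ranking is kept in 83 of 88 ranked pairs; one reaction energy alone shifts by 1.5 kcal/mol in the median, at least double the 0.1 kcal/mol of a difference; agreement between the two settings is counted; the accuracy of either level is a separate matter.

This pair: a change of 0.5 kcal/mol in the difference, outside the 0.3 kcal/mol that covers eight pairs in ten; no ranking can be given at B3LYP-D3(BJ)/def2-SVP; at ωB97M-V/def2-TZVP the 2-chlorophenyl member is the lower.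

How often such an estimate holds was counted on some computed cases of the class; for further cases it may hold less often.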